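Bonds to make and bonds to break, with the labels of `C[CH2:8][OH:9].C[C:6](C)=[N:1]c1cc(F)cc(F)c1>>C[CH:8]=[O:9].C[CH:6](C)[NH:1]c1cc(F)cc(F)c1`. The step drawn here, read from left to right, is an uncatalysed transfer of two hydrogens from an alcohol to an imine. To make: H8-C6 and H9-N1. To break: H8-C8 and O9-H9. The alcohol is ethanol, `C[CH2:8][OH:9]`. Its C8 is a methylene carbon, carrying a methyl group, O9, H8 and one further hydrogen. O9 is joined to C8 by a single bond and carries H9. The two hydrogens of the transfer are therefore attached to neighbouring atoms, H8 to carbon and H9 to oxygen. The imine is `C[C:6](C)=[N:1]c1cc(F)cc(F)c1`. Its C6 carries two methyl groups and a double bond to N1, and it bears no hydrogen. N1 carries a benzene ring with two fluorines, each meta to the ring carbon bound to N1. The atoms that take up the hydrogens are neighbours as well: H8 ends on C6, the carbon of the imine, and H9 ends on N1. Carbon hands its hydrogen to carbon, and oxygen hands its hydrogen to nitrogen. C8-O9 rises to a double bond, and C6-N1 drops to a single bond. Neither reactant carries a formal charge, and neither product does. On the alcohol side the product is acetaldehyde, `C[CH:8]=[O:9]`, with a carbonyl group new at C8. On the imine side it is the secondary amine `C[CH:6](C)[NH:1]c1cc(F)cc(F)c1`, where C6 is now a methine carbon and N1 bears a hydrogen next to its ring.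

Both barriers count from the separated molecules, at B3LYP-D3(BJ)/def2-SVP, with geometries and harmonic frequencies of that level, as ideal gases at 298.15 K and 1 atm each; in this class two molecules meet at the saddle point. A Gibbs free energy of activation adds to the electronic barrier the changes in zero-point energy, thermal enthalpy and, times minus the temperature, entropy. This step's barrier goes from 17.9 kcal/mol in electronic energy to 30.3 kcal/mol in free energy: by +12.4 kcal/mol. Two molecules become one unit at the saddle point, so free motion turns into vibration: the entropy term alone comes to +14.8 kcal/mol. Counted over 188 of the class's steps, the correction has a median of +10.3 kcal/mol; the middle four fifths reach from +9.7 kcal/mol to +11.9 kcal/mol; the step told here lies over that range. The class's lesson for a further step: electronic barrier plus 10.3 kcal/mol for the barrier in free energy; a margin of 1.6 kcal/mol covered at least four in five counted steps. Checked on this step itself: 28.2 kcal/mol from the rule, 30.3 kcal/mol from the calculation, a distance of 2.1 kcal/mol, outside the margin. With the geometries unchanged, a better level, ωB97M-V/def2-TZVP, gives this step an electronic barrier of 29.6 kcal/mol.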